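`N#CC/[CH:6]=[CH:1]/[CH2:2][B:3](Cl)Cl>>N#CC[C@H:6]([CH:1]=[CH2:2])[B:3](Cl)Cl`

`Fc1c(F)c(F)c(/[CH:6]=[CH:1]/[CH2:2][B:3](Cl)Cl)c(F)c1F>>Fc1c(F)c(F)c([C@H:6]([CH:1]=[CH2:2])[B:3](Cl)Cl)c(F)c1F`

The two reactions shown share their class: either one, taken from left to right as drawn, is a 1,3-borotropic shift of an allylboron compound.

Both reactions rest on one framework: a chain of three carbon atoms, C6, C1 and C2, and a boron atom B3 that carries two chlorine atoms. On the left-hand side of each, B3 stands on the methylene carbon C2, and C1 and C6 are the two carbons of the double bond. On the right-hand side, B3 stands on C6, and C2 is a terminal methylene carbon. The new bond is B3-C6, and B3-C2 is lost. C1-C6 drops to a single bond, and C2-C1 rises to a double bond.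

The one group that is changed is the group on C6: a cyanomethyl group in the cyanomethyl member, a pentafluorophenyl group in the pentafluorophenyl member. It stands on an atom whose bonds change. On the left-hand side, that atom is the alkene carbon at the end of the chain remote from B3; on the right-hand side, it is the carbon that bears B3, with C6 drawn as a stereocentre. The cyanomethyl group is joined to C6 through its methylene carbon, which carries the cyano group. The pentafluorophenyl group is joined to C6 through a ring carbon. Its ring has six carbon atoms, and the other five each bear a fluorine atom.

Two reaction energies within 1.0 kcal/mol of each other are too close to call; otherwise the more negative one is named as the lower; reactants and products keep the structures optimised at B3LYP-D3(BJ)/def2-SVP, at whichever level their energy is computed; both reaction energies are defined alike: the difference between the reactant and the product, each at its lowest located minimum, with the left-hand side subtracted; neither the kind of energy nor the medium changes: each number is an electronic reaction energy in the gas phase.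

At M06-2X/def2-TZVP the reaction energy of the cyanomethyl member is 2.2 kcal/mol and that of the pentafluorophenyl member 4.3 kcal/mol; the cyanomethyl member's reaction energy is the lower of the two, by 2.1 kcal/mol.

The cyanomethyl member's reaction energy at ωB97M-V/def2-TZVP amounts to 2.2 kcal/mol, the pentafluorophenyl member's to 2.8 kcal/mol; neither is named as the lower, since 0.6 kcal/mol is too close to call.

The difference, the pentafluorophenyl member's reaction energy less the cyanomethyl member's, is itself a reaction energy: that of a formal exchange, the pentafluorophenyl member's reaction run forwards and the cyanomethyl member's run backwards.

The step from M06-2X/def2-TZVP to ωB97M-V/def2-TZVP changes the reaction energy of the cyanomethyl member by 0.0 kcal/mol and that of the pentafluorophenyl member by -1.5 kcal/mol; the difference reads +2.1 kcal/mol at M06-2X/def2-TZVP and +0.6 kcal/mol at ωB97M-V/def2-TZVP and so changes by 1.5 kcal/mol.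

In this class, where 130 pairs of 95 reactions are counted, a reaction energy shifts by 0.4 kcal/mol in the median, a difference by 0.6 kcal/mol (sizes only); eight in ten differences change by 1.0 kcal/mol at most; a lower member is named at M06-2X/def2-TZVP in 99 pairs; at ωB97M-V/def2-TZVP that member stays lower in 95, gives way in none, and the call is too close in 4; the pairs counted for the class include this pair.

If a pair is a new one of this class, no correction is applied: the difference at M06-2X/def2-TZVP is taken over at ωB97M-V/def2-TZVP, and eight times out of ten that misses by 1.0 kcal/mol or less; in 95 of the 99 ranked pairs the lower member stays the same; in this class one reaction energy alone shifts no more than a difference changes: 0.4 kcal/mol against 0.6 kcal/mol in the median; what is measured is the change of level, not the error of either level.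

This pair's own difference changes by 1.5 kcal/mol between the two settings, outside the rule's 1.0 kcal/mol; the ranking that can be given at M06-2X/def2-TZVP, with the cyanomethyl member lower, is too close to call at ωB97M-V/def2-TZVP.

How often such an estimate holds was counted on some computed cases of the class; for further cases it may hold less often.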